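A: Start with the bonds. In `C[N+:4](C)([O-:2])[CH2:3][CH2:1]CCl` the bond H1-O2 forms, while H1-C1 breaks and C3-N4 breaks. C1-C3 rises to a double bond.

B: The oxide oxygen O2 sits on N4, N4 on C3, C3 on C1, and C1 carries H1. The products are `CN(C)O` and `C=CCCl`. How high is the saddle point, and in which kind of energy do we quote it?

A: The convention comes before any number: the level is ωB97M-V/def2-TZVP//B3LYP-D3(BJ)/def2-SVP in the gas phase and the energies are given in electronic energy, unless something else is named; a barrier is counted from the reactant at its lowest located minimum. On that footing the calculation finds a barrier of 25.3 kcal/mol in electronic energy above the reactant at its lowest located minimum at ωB97M-V/def2-TZVP//B3LYP-D3(BJ)/def2-SVP in the gas phase.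

B: What does zero-point energy do to it?

A: With it included, the step has a barrier of 20.5 kcal/mol in electronic energy with zero-point energy above the reactant at its lowest located minimum at ωB97M-V/def2-TZVP//B3LYP-D3(BJ)/def2-SVP in the gas phase.

B: And the thermal terms?

A: Next comes a barrier of 20.8 kcal/mol in enthalpy above the reactant at its lowest located minimum at ωB97M-V/def2-TZVP//B3LYP-D3(BJ)/def2-SVP in the gas phase. The harmonic treatment then yields a barrier of 19.7 kcal/mol in free energy (harmonic, 1 atm) above the reactant at its lowest located minimum at ωB97M-V/def2-TZVP//B3LYP-D3(BJ)/def2-SVP in the gas phase.

B: Which way do these corrections act, taken at the geometry's own level?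

A: There, going from electronic energy to electronic energy with zero-point energy at B3LYP-D3(BJ)/def2-SVP in the gas phase lowers the barrier, counted from the reactant at its lowest located minimum, by 4.8 kcal/mol. Likewise, going from electronic energy to enthalpy at B3LYP-D3(BJ)/def2-SVP in the gas phase lowers the barrier, counted from the reactant at its lowest located minimum, by 4.5 kcal/mol, and going from electronic energy to free energy (harmonic, 1 atm) at B3LYP-D3(BJ)/def2-SVP in the gas phase lowers the barrier, counted from the reactant at its lowest located minimum, by 5.7 kcal/mol.

B: What about the soft vibrations?

A: In the treatment after Grimme, the entropy of every vibration is interpolated between that of a harmonic oscillator and that of a free rotor, leaning closer to the rotor the softer the vibration is, while zero-point energy and enthalpy remain harmonic. Treated that way, the computed value is a barrier of 20.0 kcal/mol in free energy (low modes after Grimme, 1 atm) above the reactant at its lowest located minimum at ωB97M-V/def2-TZVP//B3LYP-D3(BJ)/def2-SVP in the gas phase.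

B: Now keep the geometries and change the level. What does each one give?

A: Side by side, with the saddle point and the minima on both sides kept as optimised at B3LYP-D3(BJ)/def2-SVP, the barrier in electronic energy above the reactant at its lowest located minimum in the gas phase comes to 19.0 kcal/mol at B3LYP-D3(BJ)/def2-SVP, 21.2 kcal/mol at B3LYP-D3(BJ)/6-31G(d), 21.9 kcal/mol at ωB97X-D/def2-SVP and 25.3 kcal/mol at ωB97M-V/def2-TZVP. Against the geometry's own level, in electronic energy in the gas phase, the change from B3LYP-D3(BJ)/def2-SVP to B3LYP-D3(BJ)/6-31G(d)//B3LYP-D3(BJ)/def2-SVP raises the barrier, counted from the reactant at its lowest located minimum, by 2.2 kcal/mol. Also, in electronic energy in the gas phase, the change from B3LYP-D3(BJ)/def2-SVP to ωB97X-D/def2-SVP//B3LYP-D3(BJ)/def2-SVP raises the barrier, counted from the reactant at its lowest located minimum, by 2.9 kcal/mol.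

B: One item is left, the standard state. What is the harmonic free-energy barrier there?

A: One molecule goes in as reactant, and the result is a barrier of 19.7 kcal/mol in free energy (harmonic, 1 M) above the reactant at its lowest located minimum at ωB97M-V/def2-TZVP//B3LYP-D3(BJ)/def2-SVP in the gas phase.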